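What do the two sides of this step look like, atom by atom?

Start with the drawing, `CC(=O)[C@@:3]1([S@@:8](C)=[O:2])CCCC[CH2:1]1>>CC(=O)[C:3]1=[CH:1]CCCC1.C[S:8][OH:2]`, and read off the groups at its reacting atoms. The step drawn here, read from left to right, is a sulfoxide syn elimination.

The reactant, `CC(=O)C1([S@@](C)=O)CCCCC1`, is built on a saturated six-membered carbon ring. One ring carbon, C3, carries two substituents: an acetyl group and a sulfinyl group, whose sulfur S8 bears a methyl group and the doubly bonded oxygen O2. S8 is drawn with a defined configuration. Right next to C3 in the ring stands C1, a methylene carbon with H1 as one of its two hydrogens.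

The product side holds two molecules. One, `CC(=O)[C:3]1=[CH:1]CCCC1`, is a cyclohexene with the acetyl group on the alkene carbon C3 and a single hydrogen on C1. The other, `C[S:8][OH:2]`, is a small molecule in which S8 is joined to the methyl group and, by a single bond, to O2, and O2 carries the former H1.

Between the two sides, the C3-S8 bond is gone, and the sulfur group has left the ring. H1 passes from C1 to O2: the H1-C1 bond breaks and the H1-O2 bond is new. C1-C3 rises to a double bond.

All energies are electronic energies in the gas phase; each reaction energy is taken between the separate, relaxed molecules of the two sides; one set of geometries, optimised at B3LYP-D3(BJ)/def2-SVP, serves both levels. From B3LYP/def2-SVP to B3LYP-D3(BJ)/def2-SVP this step's reaction energy goes from 0.2 kcal/mol to 11.4 kcal/mol: the reaction energy shifts by +11.2 kcal/mol. In this class, with 87 steps counted, the median shift is +7.5 kcal/mol and eight of ten fall between +6.2 kcal/mol and +11.4 kcal/mol; this step, one of those counted, lies inside that span. On a further step of the class, the class's rule gives that step's reaction energy at B3LYP-D3(BJ)/def2-SVP as the one at B3LYP/def2-SVP plus 7.5 kcal/mol, give or take 3.9 kcal/mol, that span's farthest reach from its median; that margin is on the change of level alone. For this step the rule yields 0.2 kcal/mol plus 7.5 kcal/mol, that is 7.7 kcal/mol; at B3LYP-D3(BJ)/def2-SVP the calculation gives 11.4 kcal/mol; the difference, 3.7 kcal/mol, is inside the margin.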